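Which bonds change in this step, and what does the calculation give for its barrier? In the drawing `C[BH-:9](C)[O+:1]=[C:8](C)CC(F)(F)F>>C[B:9](C)[O:1][C@H:8](C)CC(F)(F)F`, B9 carries two methyl groups and H9 as well as O1, and C8 carries a methyl group and a methylene group that bears the trifluoromethyl group. As drawn, from left to right, this step is a hydride shift from boron to carbon in the Lewis adduct of a borane and a carbonyl compound. In the reactant `C[BH-:9](C)[O+:1]=[C:8](C)CC(F)(F)F`, B9 has four neighbours and the formal negative charge, while O1 has the formal positive charge, a single bond to B9 and a double bond to C8. C8 has three neighbours there, and none of them is hydrogen. In the product `C[B:9](C)[O:1][C@H:8](C)CC(F)(F)F`, B9 has three neighbours, two methyl carbons and O1, and no atom carries a formal charge. H9 passes from B9 to C8: B9-H9 breaks and C8-H9 forms, in the same step. C8-O1 drops to a single bond, and O1 links B9 to C8 through two single bonds. C8 ends with four different groups, namely the former H9, O1, the methyl group and the methylene group, and it is a stereocentre with the configuration drawn in the product. Every barrier here is an electronic energy at B3LYP-D3(BJ)/def2-SVP; the zero of every barrier is the reactant at its lowest located minimum; nothing was optimised in a solvent model: the gas-phase geometries are kept, and the energy in such a model is computed on them as they are. This step's barrier is 14.9 kcal/mol in a conductor-like polarizable continuum model of acetonitrile and 15.7 kcal/mol in the SMD (solvation model based on density) continuum model of acetonitrile, a shift of +0.8 kcal/mol with the change of model. In the class as counted, 257 steps, a median shift of +0.6 kcal/mol is found, and a span of +0.3 kcal/mol to +0.8 kcal/mol for eight of ten; this step is one of the counted; it lies at the upper edge of that span. Turning to a further step of this class, add 0.6 kcal/mol to the value in the conductor-like model of acetonitrile, and the result estimates that step's barrier in the SMD model of acetonitrile; that estimate has a margin of 0.3 kcal/mol, the farthest that the span runs from its median; no error of a continuum model is in that margin, only the spread of the shift. Carried out on this step, the rule gives 14.9 kcal/mol plus 0.6 kcal/mol, that is 15.5 kcal/mol; in the SMD model of acetonitrile the calculation finds 15.7 kcal/mol, a distance of 0.2 kcal/mol, inside the margin; the barrier in the conductor-like model of acetonitrile, left as it is, lies 0.8 kcal/mol from the value computed in the SMD model of acetonitrile.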